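Take nothing on trust, and start with what the drawing itself can show. At the reactant end of the path every bond stands as drawn: `C1CC([C:3](C2CCC2)=[O+:4][O-:8])C1.[NH3:7]>>C1CC([C:3](C2CCC2)([O:4][OH:8])[NH2:7])C1`. On the left, C3 bears a double bond to O4, O4 bears a formal positive charge and is bonded to O8, and O8 bears a formal negative charge. The other molecule is ammonia, with N7 holding H7 among its three hydrogens. The drawing holds two rings of four carbons each. Both rings are bonded to C3. On the right, C3 has four single bonds: to N7, to O4 and to one carbon of each ring. O4 and O8 stay bonded to each other, O8 now carries the former H7, and the formal charges are gone. Two bonds form, C3-N7 and O8-H7. One breaks, N7-H7. C3-O4 drops to a single bond. H7 leaves N7 for O8, and N7 stays in the molecule as the amino group on C3.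

The step drawn here, read from left to right, is an addition of an N-H bond across a carbonyl oxide.

The drawing stops at what is bonded to what. Whatever it leaves open has to come from the calculation. Here the level is B3LYP-D3(BJ)/def2-SVP in the gas phase, energies are told in electronic energy and a barrier is measured from the complex of the two partners, save where something else is named. The charges are IAO charges and the bond orders are of Wiberg's kind, in the IAO basis.

What do C3-N7, O8-H7 and N7-H7 look like on the climb? 24% of the way along the stretch of the path in which the bonds change, the electronic energy at B3LYP-D3(BJ)/def2-SVP in the gas phase lies 4.5 kcal/mol above the complex of the two partners; C3-N7 measures 2.21 Å (bond order 0.23), O8-H7 measures 1.89 Å (0.09), N7-H7 measures 1.04 Å (0.83).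

Where does the transition state lie? The transition state lies at 40% of the stretch of the path in which the bonds change. The saddle point carries, in the calculation, a barrier that comes to 5.1 kcal/mol in electronic energy above the complex of the two partners at B3LYP-D3(BJ)/def2-SVP in the gas phase. Beside it the calculation sets a barrier that comes to 6.3 kcal/mol in electronic energy above the complex of the two partners at ωB97M-V/def2-TZVP//B3LYP-D3(BJ)/def2-SVP in the gas phase.

Is this transition state early or late? Early or late is judged here by the bond orders: on average the three forming and breaking bonds have come 21% of their way at the transition state (early under 40%, late over 60%), which makes it early; the place on the way, in per cent of the stretch, is a second measure.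

Does C3-N7 keep pace with O8-H7 at the saddle point? C3-N7 is further along than O8-H7 at the transition state. And N7-H7, held against the other two? At the transition state, N7-H7 is less advanced than C3-N7, and N7-H7 and O8-H7 are about equally far along at the transition state.

Do O8-H7 and N7-H7 change together or one after the other? Along the path O8-H7 and N7-H7 change together. Where along the stretch does each of the three bonds pass the middle of its change? C3-N7 has made half of its change by 53% of the stretch of the path in which the bonds change; O8-H7 has made half of its change by 70% of that stretch; N7-H7 has made half of its change by 70% of that stretch. The path runs in one stage.

What remains of N7-H7 at the far side of the stretch, and how do C3-N7 and O8-H7 stand there? 96% of the way along the stretch of the path in which the bonds change, the electronic energy at B3LYP-D3(BJ)/def2-SVP in the gas phase lies 26.6 kcal/mol below the complex of the two partners; C3-N7 measures 1.52 Å (bond order 0.96), O8-H7 measures 1.00 Å (0.73), N7-H7 measures 1.71 Å (0.15). The point at 96% of that stretch is not the path's end: its energy stands 4.3 kcal/mol above the minimum at the product end of the path. The calculation finds a reaction energy of -30.9 kcal/mol in electronic energy between the minima at the two ends of the path at B3LYP-D3(BJ)/def2-SVP in the gas phase.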